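Start with what the drawing shows at the reacting atoms: `CC(O)[NH:3][O:7][CH2:2]O>>C[C@H](O)[N@@H+:3]([O-:7])[CH2:2]O`. In this step, as in every member of its class, a carbon-nitrogen bond forms and a carbon-oxygen bond breaks; the members are steps that start from one molecule, all from two public data sets and recomputed here. For the class it counts which bonds change and which of them share an atom, nothing else in the molecule; no member has more than 10 non-hydrogen atoms.

The reactant is an open chain with no formal charge. Reading along it, there is a methyl group, then a carbon bearing a hydroxyl group and a hydrogen, then N3, O7 and C2. N3 holds one hydrogen and is bonded to that hydroxyl-bearing carbon and to O7. O7 has two neighbours, N3 and C2, which puts it in the middle of the three reacting atoms. C2 is a methylene carbon with a hydroxyl group of its own, so it is bonded to two oxygens, O7 and the hydroxyl oxygen. C2-O7 breaks and C2-N3 forms. In the product, N3 bears four substituents, namely its hydrogen, the hydroxyl-bearing carbon, O7 and C2, and carries a formal positive charge. O7 has N3 as its sole neighbour and carries a formal negative charge. The product drawing also assigns a configuration at N3 and at the hydroxyl-bearing carbon.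

One level throughout, B3LYP-D3(BJ)/def2-SVP, gas phase, geometries and harmonic frequencies included; in this class one molecule passes through the saddle point; each barrier is taken from the minimum at the reactant end of the path. At absolute zero the vibrations still hold energy, the zero-point energy; its change up to the saddle point corrects the electronic barrier. With zero-point energy the barrier of this step reads 67.8 kcal/mol, in electronic energy 69.9 kcal/mol: they differ by the correction, -2.1 kcal/mol. In the 111 steps counted for this class the median correction is -1.9 kcal/mol, four in five from -2.2 kcal/mol to -1.4 kcal/mol; this step's correction lies inside that range. A margin of 0.5 kcal/mol around the electronic barrier less 1.9 kcal/mol took in at least four in five of these steps: keep it for a further step. Here: 68.0 kcal/mol with the median correction, 67.8 kcal/mol by the calculation: 0.2 kcal/mol apart, inside the margin.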